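The reactant end of the path holds the nitrile imine `C[C:5]#[N+:3][N-:8][C:7](C)=[C:1](C)[CH3:2]`. Its chain runs from C5 through N3 and N8 to C7 and on to C1. C5 bears a methyl group and is triply bonded to N3, which carries the formal positive charge. N8 carries the formal negative charge and is singly bonded to both N3 and C7. C7 bears a methyl group and is doubly bonded to C1, and C1 bears a methyl group and the methyl carbon C2, to which H2 is attached. The step as drawn is `C[C:5]#[N+:3][N-:8][C:7](C)=[C:1](C)[CH3:2]>>C/[CH:5]=[N:3]/[N:8]=[C:7](/C)[C:1](C)=[CH2:2]`. The step drawn here, read from left to right, is a [1,6] shift of hydrogen from a methyl group, cis to the dipole on the far carbon of the vinyl group, to the nitrile carbon of an N-vinyl nitrile imine, giving an azine. This shift is one of two rival steps of this nitrile imine, and this calculation does not show it to beat the other, ring closure to a 4H-pyrazole.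

One bond forms and one breaks: H2-C5 is the new bond, and H2-C2 is lost. Counted along the chain, C2, C1, C7, N8, N3 and C5 are six atoms, with H2 leaving one end and arriving at the other. Other bonds of the chain are redrawn as well: C2-C1 rises to a double bond, C7-N8 rises to a double bond, and C1-C7 drops to a single bond. N3-C5 is drawn triple on the left and double on the right. On the right, C5 bears the former H2 and a methyl group, C7 keeps its methyl group, and C1 carries a methyl group and a double bond to the methylene end C2. N3 and N8 carry no formal charge there, and each nitrogen has a double bond to carbon.

The bond orders are of Wiberg's kind, in the IAO basis and the charges are IAO charges. Unless the sentence names something else, read every energy as electronic energy at B3LYP-D3(BJ)/def2-SVP in the gas phase and every barrier as measured from the minimum at the reactant end of the path. The atoms to watch along the path are H2 and its two carbon partners, C2 and C5. The point at 25% of the stretch of the path in which the bonds change has an electronic energy at B3LYP-D3(BJ)/def2-SVP in the gas phase of 13.7 kcal/mol above the minimum at the reactant end of the path, with 1.75 Å for H2-C5 (bond order 0.12), 1.13 Å for H2-C2 (0.82).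

Where does the transition state lie? 49% of the stretch of the path in which the bonds change lies before the transition state. How high does it stand? The calculation gives a barrier of 19.3 kcal/mol at B3LYP-D3(BJ)/def2-SVP in the gas phase, in electronic energy, above the minimum at the reactant end of the path, and beside it a barrier of 22.4 kcal/mol at ωB97M-V/def2-TZVP//B3LYP-D3(BJ)/def2-SVP in the gas phase, in electronic energy, above the minimum at the reactant end of the path. How far have the two bonds to H2 moved in bond order at that saddle point? At the transition state the two forming and breaking bonds stand, on average, at 45% of their change in bond order; under 40% counts as early and over 60% as late, so it is central; the per cent of the stretch measures something else, the place on the way. The path has a single stage.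

The bonds to read again are H2-C5 and H2-C2. The point at 93% of the stretch of the path in which the bonds change has an electronic energy at B3LYP-D3(BJ)/def2-SVP in the gas phase of 3.9 kcal/mol above the minimum at the reactant end of the path, with 1.10 Å for H2-C5 (bond order 0.86), 1.98 Å for H2-C2 (0.05). The point at 93% of that stretch is not the path's end: its energy stands 28.0 kcal/mol above the minimum at the product end of the path. The step carries a reaction energy of -24.1 kcal/mol at B3LYP-D3(BJ)/def2-SVP in the gas phase, in electronic energy, between the minima at the two ends of the path.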